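In the step `C[C:3](C)=[O+:1][O-:5].N#CC(C#N)C[OH:7]>>C[C:3](C)([O:1][OH:5])[O:7]CC(C#N)C#N`, where does the transition state lie between the two ends of the path, and how high does it stand?

The step drawn here, read from left to right, is an addition of the O-H bond of a single water or alcohol molecule across a carbonyl oxide, computed in the gas phase. Partner A is `C[C:3](C)=[O+:1][O-:5]`, which bears O1, C3 and O5, and partner B is `N#CC(C#N)C[OH:7]`, which bears H7 and O7.

Start with the drawn structures. In partner A, C3 carries two methyl groups and a double bond to O1, which bears the positive formal charge; O1 is joined to O5, which bears the negative one. In partner B, the hydroxyl oxygen O7 holds H7 and sits on a methylene group, and the next carbon carries two cyano groups. The product has C3 bonded to O1, O7 and both methyl carbons, with the former H7 now on O5. C3-O7 forms, O5-H7 forms and O7-H7 breaks, while C3-O1 drops to a single bond.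

What remains open? How many stages does the path have, how far has each bond come at the saddle point, and which partner gives up charge?

The path runs in one stage. Partner B enters with an O7-H7 distance of 0.99 Å at the reactant end of the path. At the saddle point the three reacting distances are 2.09 Å for C3-O7 and 1.28 Å for O5-H7 and 1.17 Å for O7-H7 at the transition state. Of the two distances to H7, O5-H7 at the transition state, 1.28 Å, is longer than O7-H7, 1.17 Å. The product end has a C3-O7 distance of 1.43 Å at the product end of the path and an O5-H7 distance of 0.98 Å.

How far along are the bonds in electronic terms? The charges are IAO charges and the bond orders are of Wiberg's kind, in the IAO basis, at B3LYP-D3(BJ)/def2-SVP. The three forming and breaking bonds have made 34% of their change in bond order on average at the transition state, and this is an early transition state. O5-H7 and O7-H7 are about equally far along at the transition state, and at the transition state, O7-H7 and C3-O7 are about equally far along.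

Which way does charge move? Partner A has given up 0.08 e of charge at the transition state, and partner B has taken up 0.08 e of charge at the transition state. Of the two orbital pairings between the partners, the gap from the HOMO of partner B to the LUMO of partner A at B3LYP-D3(BJ)/def2-SVP, 7.1 eV, is larger than the gap from the HOMO of partner A to the LUMO of partner B at B3LYP-D3(BJ)/def2-SVP, 5.5 eV.

The energies come next, and unless something else is named, barriers are counted from the separated molecules and given in electronic energy, in the gas phase, at ωB97M-V/def2-TZVP//B3LYP-D3(BJ)/def2-SVP. What does it cost to bend each partner into its shape at the saddle point? Here the electronic distortion energy of partner A at B3LYP-D3(BJ)/def2-SVP in the gas phase, 16.9 kcal/mol, is smaller than that of partner B, 19.5 kcal/mol. Against this cost stands an electronic interaction energy of -44.1 kcal/mol between the two distorted partners at the transition state at B3LYP-D3(BJ)/def2-SVP in the gas phase.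

How high is the transition state, then? The calculation gives a barrier of -3.4 kcal/mol at ωB97M-V/def2-TZVP//B3LYP-D3(BJ)/def2-SVP in the gas phase, in electronic energy, above the separated molecules. For the step within the complex, the climb comes out as a barrier of 11.5 kcal/mol at ωB97M-V/def2-TZVP//B3LYP-D3(BJ)/def2-SVP in the gas phase, in electronic energy, above the complex of the two partners. Counted from the separated molecules this barrier is negative: the two first bind to a complex 14.9 kcal/mol below them, and the saddle point still lies below where they started. The step ends with a reaction energy of -44.4 kcal/mol at ωB97M-V/def2-TZVP//B3LYP-D3(BJ)/def2-SVP in the gas phase, in electronic energy, between the separate, relaxed molecules of the two sides.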